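Look at what sits around the carbonyl in this reaction: `Fc1ccc([C:8]2=[C:5](C(F)(F)F)[CH2:4][C:1](=[O:6])[CH2:3]2)cc1>>[O+:6]#[C-:1].Fc1ccc([C:8](=[CH2:3])[C:5](C(F)(F)F)=[CH2:4])cc1`. The carbonyl carbon C1 carries O6 and has a methylene group on each side, C3 and C4. C3 is bonded to C8 and C4 to C5, and C8-C5 is the ring double bond. C8 bears the fluorophenyl group, with its fluorine para to the ring bond, and C5 bears the trifluoromethyl group. So the ring has five atoms and its two halves differ: one alkene carbon carries the aryl group, the other carries the trifluoromethyl group, and neither group stands on C1, C3 or C4.

Now count what has to change on the way to the right-hand side. C1 and O6 leave as carbon monoxide, `[C-:1]#[O+:6]`, so the ring has to give up C1. C3-C1 breaks and C4-C1 breaks, and those are the two bonds that go. Both carbon-carbon bonds at the carbonyl carbon are lost, so C1 keeps only O6. C1-O6 rises to a triple bond. Nothing new is joined up among the remaining carbons, and the rest of the change is a reshuffling of bond orders. C3-C8 rises to a double bond, and C5-C4 rises to a double bond. C8-C5 drops to a single bond, and it becomes the link between the two alkene units of the diene `[CH2:3]=[C:8]([C:5](=[CH2:4])C(F)(F)F)c1ccc(F)cc1`. The aryl group stays on C8 and the trifluoromethyl group stays on C5, while C3 and C4 end up as the two methylene ends of the diene. All six of these changes belong to one step, with one saddle point between the ketone and the two products.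

How high is the climb for this step?

Energies are electronic, at B3LYP-D3(BJ)/def2-SVP; the barrier is counted from the minimum at the reactant end of the path; each number in a solvent rests on single points at the gas-phase geometries and is set against the gas phase; 0.5 kcal/mol or less counts as about the same. For this loss of carbon monoxide the calculation gives a barrier of 55.6 kcal/mol in the gas phase. In acetonitrile the conductor-like model raises the barrier by 2.1 kcal/mol and SMD raises it by 4.3 kcal/mol. In toluene the conductor-like model raises the barrier by 1.2 kcal/mol and SMD raises it by 3.4 kcal/mol. In the conductor-like model the barrier comes out 0.9 kcal/mol higher in acetonitrile than in toluene. By charge is meant the IAO charge. The labelled atoms are the carbonyl carbon C1 with its oxygen O6, the methylene carbons C3 and C4, and the alkene carbons C8 and C5; at them C3-C1 and C4-C1 break, C3-C8 and C5-C4 rise to double bonds, C8-C5 drops to a single bond and C1-O6 rises to a triple bond. The labelled atoms bear 0.43 e less charge, whatever its sign, at the transition state than at the reactant end of the path. Take 100 steps computed alike whose labelled atoms bear over 0.10 e less charge, signs aside, at the transition state: acetonitrile in the conductor-like model lowers the barrier in 31 of them, leaves it about the same in 35 and raises it in 34; this step is among the 34 with the higher barrier; in SMD acetonitrile raises this step's barrier.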